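`O=c1cc(cnn1C)/[CH:8]=[CH:2]/C(=O)OCC.[CH:5]1C[CH:3]=[CH:6][CH:4]=1.FC(F)(F)c1cc(cc(c1)NC(=S)Nc1cc(C(F)(F)F)cc(c1)C(F)(F)F)C(F)(F)F`

How high is the barrier of the step below, and how long are C8-C3 and C2-C5 at its transition state? The drawn reaction is `O=c1cc(cnn1C)/[CH:8]=[CH:2]/C(=O)OCC.[CH:5]1C[CH:3]=[CH:6][CH:4]=1.FC(F)(F)c1cc(cc(c1)NC(=S)Nc1cc(C(F)(F)F)cc(c1)C(F)(F)F)C(F)(F)F>>c1(=O)n(C)ncc([C@@H:8]2[C@@H:2](C(=O)OCC)[C@@H:5]3C[C@H:3]2[CH:6]=[CH:4]3)c1.FC(c1cc(NC(=S)Nc2cc(C(F)(F)F)cc(c2)C(F)(F)F)cc(c1)C(F)(F)F)(F)F`. The drawing shows a Diels-Alder reaction of an unsaturated carbonyl compound with a thiourea beside it. On the left, C2 carries the ester group and C8 carries the nitrogen-containing ring, while C3 and C5 are the ends of the diene in the cyclopentadiene. On the right, C8-C3 and C2-C5 are new bonds. C2-C8, C3-C6 and C4-C5 each drop to a single bond, and C6-C4 becomes double. The diaryl thiourea is drawn the same on both sides.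

The forecaster had the structures, the changing bonds, the method and what was asked, and no number. The forecaster reasoned that the ester group on C2 and the ring on C8 would polarise the alkene in opposite senses. It reasoned that the diaryl thiourea would change this balance. Its two acidic nitrogen-hydrogen groups should bind most strongly to the ring carbonyl oxygen. The forecaster reasoned that binding there would draw electron density through the ring and make C2 the more electrophilic end of the alkene. It expected C5 to attack C2 first, with C2-C5 the shorter and C8-C3 the longer of the two new bonds at the saddle point. The ring on C8 should also hold its partner farther away.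

For the barrier, the forecaster reasoned from a simple acrylate adding to cyclopentadiene. It expected the extra substituent on the alkene to add cost, and it reasoned that extended conjugation would lower the acceptor orbital. Binding of the thiourea should lower the barrier further. A stabilised minimum on the reactant side should keep the barrier from falling very low.

The source of energies and geometries is a neural network potential, OrbMol v2. The potential mimics ωB97M-V with def2-TZVPD. Energies and geometries both include a correction from a small network taught on like steps at the potential's target DFT level. The scale is gas-phase electronic energy, from the minimum on the reactant side; in that minimum the molecules lie together as one complex. The step carries an energy of reaction of -22.3 kcal/mol between the two end minima, with the products still together as one complex. The computation shows an activation barrier of 17.6 kcal/mol. The blind guess of 14.5 kcal/mol for the barrier turned out 3.1 kcal/mol too low. The start is one located arrangement of the partners, in one conformer, which need not be the lowest.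

Now the bonds at the saddle point. GFN2-xTB yielded the bond orders, of Wiberg's kind. The two new bonds show a C8-C3 bond order of 0.37 at the saddle and a C2-C5 bond order of 0.27. The alkene bond carries a C2-C8 bond order of 1.42. The diene bonds come with a C3-C6 bond order of 1.43, a C6-C4 bond order of 1.41 and a C4-C5 bond order of 1.47.

Next come the lengths. The optimised structures have a C8-C3 distance of 1.57 Å at the path's end and C8-C3 measuring 2.11 Å at the saddle. The forecast of 2.42 Å for C8-C3 lay 0.31 Å too long. The other new bond shows a C2-C5 distance of 1.57 Å at the path's end and C2-C5 measuring 2.30 Å in the transition state. The guess of 2.12 Å for C2-C5 turned out 0.18 Å too short. A hydrogen bond that is not drawn joins a hydrogen on nitrogen of the diaryl thiourea to a carbonyl oxygen (two bonds from C2) at all three points. That oxygen belongs to the ester, so the guess of binding at the ring carbonyl oxygen did not hold in this arrangement. The carbonyl group on the alkene lies under the diene (endo), and the other approach is not told here.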